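`C[C:9](C)=[N+:3]=[N-:6].c1cc(C[C:5]#[CH:4])co1>>C[C:9]1(C)[N:3]=[N:6][CH:4]=[C:5]1Cc1ccoc1`

`C[C:9](C)=[N+:3]=[N-:6].c1coc(C[C:5]#[CH:4])n1>>C[C:9]1(C)[N:3]=[N:6][CH:4]=[C:5]1Cc1ncco1`

Each of the two reactions drawn here, read from left to right, is a 1,3-dipolar cycloaddition of a diazo compound to an alkyne.

The single change between the two structures is the ring on the methylene carbon of the alkyne. In the 3-furyl member it is a furan ring, joined through a ring carbon that has no bond to the ring oxygen; in the oxazol-2-yl member it is an oxazole ring, joined through the ring carbon between oxygen and nitrogen. The rest of the drawing is shared. The diazo compound carries two methyl groups on its carbon, C9, which is bonded to N3, and N3 to the terminal N6; the formal charges are positive on N3 and negative on N6. The alkyne is terminal: C4 bears hydrogen and C5 bears the methylene carbon. In both members two bonds form, C9-C5 and N6-C4, and none breaks. C9-N3 drops to a single bond, and C5-C4 drops from a triple to a double bond. The methylene carbon stands between C5 and the changed ring, which therefore lies on no reacting atom and next to none. Each product is a neutral five-membered ring of C9, N3, N6, C4 and C5, with both methyl groups on C9 and the methylene carbon, still bearing its furan or oxazole ring, on C5.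

The geometries come from B3LYP-D3(BJ)/def2-SVP for both levels; all barriers here are electronic energies in the gas phase; the two barriers have the same kind of zero: the separated molecules; gaps of 1.0 kcal/mol or less are left uncalled. At M06-2X/def2-TZVP, the 3-furyl member has a barrier of 15.5 kcal/mol and the oxazol-2-yl member one of 12.9 kcal/mol: the two lie 2.6 kcal/mol apart, and the oxazol-2-yl member has the lower barrier. The 3-furyl member comes to a barrier of 13.7 kcal/mol at ωB97M-V/def2-TZVP, the oxazol-2-yl member to one of 11.3 kcal/mol; the oxazol-2-yl member's is the lower by 2.4 kcal/mol. The 3-furyl member's barrier moves by -1.8 kcal/mol from M06-2X/def2-TZVP to ωB97M-V/def2-TZVP, the oxazol-2-yl member's by -1.6 kcal/mol: the gap (the oxazol-2-yl member's barrier less the 3-furyl member's) goes from -2.6 kcal/mol to -2.4 kcal/mol and so moves by 0.2 kcal/mol. Taking the counted pairs of the class together, 329 pairs of 315 reactions, the median size of a barrier's move is 1.7 kcal/mol, that of a gap's move 0.2 kcal/mol; 0.5 kcal/mol or less is the move of eight gaps in ten; counted over the 252 pairs whose gap is called at M06-2X/def2-TZVP: the same order at ωB97M-V/def2-TZVP in 239, the other order in none, too close to call in 13; the count takes in this pair too. As for a further pair of this class, the gap at M06-2X/def2-TZVP stands for the gap at ωB97M-V/def2-TZVP, give or take 0.5 kcal/mol in eight cases of ten; a single barrier is another matter: its median move, 1.7 kcal/mol, is at least twice the gap's, 0.2 kcal/mol; these numbers are on the change of level alone, not on how true either level is. The gap of this pair moves by 0.2 kcal/mol, which lies within the 0.5 kcal/mol that covers eight cases of ten; and the order stands: the lower barrier is the oxazol-2-yl member's at M06-2X/def2-TZVP and at ωB97M-V/def2-TZVP.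

How often such an estimate holds was counted on some computed cases of the class; for further cases it may hold less often.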